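`C[C@@H:4]1[C:1](=O)[CH:5]=[C:3]1Cl`

If I swap the chlorine on C3 of this four-membered ring ketone for a pentafluorophenyl group, what happens to the ring-opening barrier?

Start with the chloro member as drawn, `C[C@@H:4]1[C:1](=O)[CH:5]=[C:3]1Cl>>C/[CH:4]=[C:3](/Cl)[CH:5]=[C:1]=O`. The ring holds four carbons. C1 is the carbonyl carbon, C5 carries one hydrogen, C3 carries the chlorine, and C4 carries the methyl group. On opening, C1-C4 breaks, C1-C5 rises to a double bond, C3-C4 rises to a double bond, and C5-C3 drops to a single bond. The pentafluorophenyl member, `C[C@@H:4]1[C:1](=O)[CH:5]=[C:3]1c1c(F)c(F)c(F)c(F)c1F`, has the same ring and the same methyl group on C4, and the group on C3 is the one difference. C3 is neither end of the breaking bond, but it is bonded directly to C4, which is one end.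

The forecaster reasoned that chlorine would donate a lone pair through the C5-C3 double bond into the carbonyl of the closed ring. It expected that donation to be less useful in the transition state. Chlorine should therefore hold the reactant down more than it helps the transition state. The forecaster thought that the pentafluorophenyl ring would delocalize the density developing along C3, C4 and C5. It concluded that the pentafluorophenyl member would have the lower barrier, and it also guessed the size of the gap.

Energies can now settle this, and one convention comes first: unless something else is named, an energy here is an electronic energy at ωB97M-V/def2-TZVP on geometries from B3LYP-D3(BJ)/def2-SVP in the gas phase, and a barrier is counted from the reactant at its lowest located minimum. On the order of the two barriers, the blind forecast that the pentafluorophenyl member would have the lower barrier does not hold: the barrier in electronic energy above the reactant at its lowest located minimum at ωB97M-V/def2-TZVP//B3LYP-D3(BJ)/def2-SVP in the gas phase for the chloro member, 30.1 kcal/mol, is lower than that for the pentafluorophenyl member, 33.7 kcal/mol. The blind forecast of 2.5 kcal/mol for the gap by which the pentafluorophenyl member would lie below the other, both barriers taken in electronic energy above the reactant at its lowest located minimum at ωB97M-V/def2-TZVP//B3LYP-D3(BJ)/def2-SVP in the gas phase, came out 6.1 kcal/mol too large. Side by side, the barrier in electronic energy above the reactant at its lowest located minimum at ωB97M-V/def2-TZVP//B3LYP-D3(BJ)/def2-SVP in the gas phase of the chloro member lies 3.6 kcal/mol below that of the pentafluorophenyl member.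

Now turn to the bond that breaks. Bond orders are Wiberg bond orders in the IAO basis, at B3LYP-D3(BJ)/def2-SVP. At each saddle point, we ask how long C1-C4 has become and how far its bond order has moved: the two members are about the same in the C1-C4 distance and the share of its change in bond order that C1-C4 has made, all at the transition state.

Next comes the end of the step, where the reaction energy in electronic energy between the separate, relaxed molecules of the two sides at ωB97M-V/def2-TZVP//B3LYP-D3(BJ)/def2-SVP in the gas phase for the chloro member, -0.8 kcal/mol, is lower than that for the pentafluorophenyl member, 1.3 kcal/mol. The pair of barriers can also be read at the level that supplied the geometries: the barrier in electronic energy above the reactant at its lowest located minimum at B3LYP-D3(BJ)/def2-SVP in the gas phase for the chloro member, 26.7 kcal/mol, is lower than that for the pentafluorophenyl member, 30.7 kcal/mol.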